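`CC(C)O[C:1]1=[CH:9][C@H:11]2[CH2:4][CH2:7][C@@H:6]1[C:5](C#N)=[C:2]2C#N`

Note to self: read the drawing before touching any numbers. C1 carries the isopropoxy group and is double-bonded to C9. C5 and C2 each carry a cyano group and share a double bond. The bridgehead C6 is bonded to C1 and C5, so the alkoxy carbon stands right next to it. The other bridgehead, C11, is bonded to C9 and C2. The saturated bridge C4-C7 joins the two bridgeheads through two methylene carbons.

The reaction as drawn: `CC(C)O[C:1]1=[CH:9][C@H:11]2[CH2:4][CH2:7][C@@H:6]1[C:5](C#N)=[C:2]2C#N>>CC(C)O[c:1]1[cH:9][cH:11][c:2](C#N)[c:5](C#N)[cH:6]1.[CH2:4]=[CH2:7]`.

As drawn, from left to right, this step is a retro-Diels-Alder loss of an alkene from a bicyclooctadiene to an arene.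

The bonds that break are C11-C4 and C6-C7. C4 and C7 leave as `C=C`, and `CC(C)Oc1ccc(C#N)c(C#N)c1` stays behind.

The forecaster reasoned that both bonds would lengthen in one motion through a single transition state. It expected no intermediate and no second stage. The forecaster argued that the cost would lie in stretching two strong single bonds before the new ring paid anything back. The cyano and alkoxy groups should extend conjugation and lower the barrier somewhat. The forecaster reasoned that a loosening at C11 would spread over C9, over C1 with its alkoxy group and through C2 onto C5 with its cyano group. That loosening would then get push-pull help from a donor and an acceptor. The forecaster argued that a loosening at C6 would reach only C9 and the cyano-bearing C2. C11-C4 should therefore run ahead of C6-C7. The forecaster judged that a strong driving force and much bond stretching would put the transition state central.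

Now the path, and one convention for all its energies: energies are given in electronic energy at B3LYP-D3(BJ)/def2-SVP in the gas phase, unless something else is named, and a barrier is counted from the minimum at the reactant end of the path. For the bonds, the bond orders are of Wiberg's kind, in the IAO basis.

C11-C4 and C6-C7 are the two bonds to watch: 1% into the stretch of the path in which the bonds change, the electronic energy at B3LYP-D3(BJ)/def2-SVP in the gas phase stands at 6.2 kcal/mol above the minimum at the reactant end of the path; C11-C4 is 1.69 Å long (bond order 0.90), C6-C7 is 1.65 Å long (0.91).

Where does the transition state lie? The transition state lies at 46% of the stretch of the path in which the bonds change. As for its position, the blind forecast that the transition state would be central holds: judged by how far the bond changes have come, the transition state is central.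

How high is that saddle point? The climb comes out as a 31.5 kcal/mol barrier in electronic energy above the minimum at the reactant end of the path at B3LYP-D3(BJ)/def2-SVP in the gas phase. Beside it stands a 37.6 kcal/mol barrier in electronic energy above the minimum at the reactant end of the path at ωB97M-V/def2-TZVP//B3LYP-D3(BJ)/def2-SVP in the gas phase. On the height, the blind forecast of 34.0 kcal/mol for the barrier in electronic energy above the minimum at the reactant end of the path at B3LYP-D3(BJ)/def2-SVP in the gas phase came out 2.5 kcal/mol too high.

The blind forecast that the path would run in one stage holds: the path runs in one stage.

Do C11-C4 and C6-C7 change together or one after the other? At the transition state, C11-C4 and C6-C7 are about equally far along. Along the path, C11-C4 reaches half of its change at 43% of the stretch of the path in which the bonds change, and C6-C7 reaches half of its change at 46% of that stretch. On the sequence, the blind forecast that C11-C4 would change before C6-C7 along the path stays open: the calculation does not settle it.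

Back to C11-C4 and C6-C7 once more: 96% into the stretch of the path in which the bonds change, the electronic energy at B3LYP-D3(BJ)/def2-SVP in the gas phase stands at 13.3 kcal/mol above the minimum at the reactant end of the path; C11-C4 is 2.62 Å long (bond order 0.05), C6-C7 is 2.58 Å long (0.06).

The point at 96% of that stretch is not the path's end: its energy stands 13.7 kcal/mol above the minimum at the product end of the path.

The calculation gives a reaction energy of -0.4 kcal/mol in electronic energy between the minima at the two ends of the path at B3LYP-D3(BJ)/def2-SVP in the gas phase. At this level and by this measure, the driving force is weaker than the forecaster expected. On the same geometries the more reliable ωB97M-V/def2-TZVP gives this step a reaction energy of +3.4 kcal/mol. In electronic energy the step is therefore uphill, not downhill.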